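The ring of atoms in which the bonds change has six members at the saddle point of `Br[C:3]([CH:9]=[CH2:1])=[CH2:5].CC(C)(C)[C:6](c1ccccc1)=[S:4]>>CC(C)(C)[C@@:6]1(c2ccccc2)[CH2:1][CH:9]=[C:3](Br)[CH2:5][S:4]1`, and its shape there is endo, with phenyl as the reference group. As drawn, from left to right, this step is a hetero-Diels-Alder reaction of a diene with a thiocarbonyl compound. The diene is `[CH2:1]=[CH:9][C:3](=[CH2:5])Br`, a chain of four carbons: C1, C9, C3 and C5. C1 and C5 are its two methylene ends, C9 carries one hydrogen, and C3 carries the bromine atom. As drawn, C1-C9 and C3-C5 are double bonds, linked by the single bond C9-C3. The thiocarbonyl compound is `CC(C)(C)[C:6](=[S:4])c1ccccc1`, in which C6 is double-bonded to S4. C6 also carries a tert-butyl group and a phenyl group, and S4 has no further substituent. Two new bonds join the molecules: C1-C6 forms between a methylene end and the thiocarbonyl carbon, and C5-S4 forms between the other methylene end and sulfur. Within the diene, C1-C9 drops to a single bond, C3-C5 drops to a single bond, and C9-C3 rises to a double bond. In the thiocarbonyl unit, C6-S4 drops to a single bond. The product `CC(C)(C)[C@@:6]1(c2ccccc2)[CH2:1][CH:9]=[C:3](Br)[CH2:5][S:4]1` holds a new six-membered ring with one sulfur atom. C6 is now a stereocentre that bears C1, S4, the tert-butyl group and the phenyl group; S4 bears C5 and C6, and the bromine atom on C3 now stands at the new double bond to C9. Both barriers count from the separated molecules, at B3LYP-D3(BJ)/def2-SVP in the gas phase, with geometries and harmonic frequencies of that level; in this class two molecules meet at the saddle point. To the electronic barrier is added the change in zero-point energy, the energy that a molecule's vibrations keep even at absolute zero. +1.4 kcal/mol: that is the correction of this step, whose barrier is 9.5 kcal/mol in electronic energy and 10.9 kcal/mol with zero-point energy. Over 148 counted steps of the class: a median correction of +1.4 kcal/mol, +0.9 kcal/mol to +1.8 kcal/mol for four in five; this step's correction lies inside that range. An estimate for a further step of the class: its electronic barrier and 1.4 kcal/mol on top, give or take 0.5 kcal/mol; at least four counted steps in five bear that out. For this step the sum is 10.9 kcal/mol, the computed barrier 10.9 kcal/mol: a gap of 0.0 kcal/mol, inside the margin.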